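What can a sceptic take from the drawing alone? The step as drawn is `CC(C)(C)[C:6]1=[CH:4][CH:7]=[CH:3][C@H:9]1[SiH3:2]>>CC(C)(C)[C@:6]1([SiH3:2])[CH:4]=[CH:7][CH:3]=[CH:9]1`. The ring is a five-membered carbon ring. In the reactant, C9 holds the silyl group and a hydrogen, and its ring neighbour C6 holds a tert-butyl group. The reacting silicon therefore starts one ring bond away from the carbon with the tert-butyl group. In the product, the silyl group shares C6 with the tert-butyl group, and C9 keeps its hydrogen. Si2-C9 breaks and Si2-C6 forms. In the ring, C6-C4 drops to a single bond, C7-C3 drops to a single bond, C9-C3 rises to a double bond and C4-C7 rises to a double bond.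

As drawn, from left to right, this step is a [1,5]-sigmatropic shift of a silyl group around a cyclopentadiene ring.

The drawing stops there, and what it leaves open has to be asked plainly. How high is the barrier? From which point is it counted? Does the number stay put when the level of theory changes? And where does the step end in energy?

Any barrier needs its terms named: here the level is ωB97M-V/def2-TZVP//B3LYP-D3(BJ)/def2-SVP in the gas phase, energies are told in electronic energy and a barrier is measured from the reactant at its lowest located minimum, save where something else is named. For this shift, the calculation finds a barrier of 12.5 kcal/mol at ωB97M-V/def2-TZVP//B3LYP-D3(BJ)/def2-SVP in the gas phase, in electronic energy, above the reactant at its lowest located minimum.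

A sceptic asks next where that count starts. The reactant end of the path is a minimum, and it is a starting point of its own. Seen from there, the saddle point stands at a barrier of 12.5 kcal/mol at ωB97M-V/def2-TZVP//B3LYP-D3(BJ)/def2-SVP in the gas phase, in electronic energy, above the minimum at the reactant end of the path.

What happens when the geometries stay and the method of the energy changes? One set of structures, the saddle point and the minima on both sides as optimised at B3LYP-D3(BJ)/def2-SVP, gives a barrier in electronic energy above the reactant at its lowest located minimum in the gas phase of 14.3 kcal/mol at B3LYP-D3(BJ)/def2-SVP, 12.2 kcal/mol at M06-2X/6-311+G(d,p), 14.1 kcal/mol at ωB97X-D/def2-SVP and 12.5 kcal/mol at ωB97M-V/def2-TZVP.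

How far do two of these values move from the level that produced the geometries? With B3LYP-D3(BJ)/def2-SVP as the reference, M06-2X/6-311+G(d,p)//B3LYP-D3(BJ)/def2-SVP gives a barrier, counted from the reactant at its lowest located minimum, that is 2.1 kcal/mol lower, in electronic energy in the gas phase. For the second comparison, with B3LYP-D3(BJ)/def2-SVP as the reference, ωB97X-D/def2-SVP//B3LYP-D3(BJ)/def2-SVP moves the barrier, counted from the reactant at its lowest located minimum, by no more than 0.2 kcal/mol, in electronic energy in the gas phase: the two values count as about the same.

That leaves the end of the step. The shift has a reaction energy of 3.0 kcal/mol at B3LYP-D3(BJ)/def2-SVP in the gas phase, in electronic energy, between the minima at the two ends of the path. The calculation adds a reaction energy of 2.5 kcal/mol at ωB97M-V/def2-TZVP//B3LYP-D3(BJ)/def2-SVP in the gas phase, in electronic energy, between the minima at the two ends of the path.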